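`CC(C)(C)[C:3]1=[C:8](C)[CH2:7][CH:4]=[CH:5][CH2:9]1`

Take H9-H7, H9-C9 and C7-H7: which of these bonds are made and which are broken in `CC(C)(C)[C:3]1=[C:8](C)[CH2:7][CH:4]=[CH:5][CH2:9]1>>CC(C)(C)[c:3]1[c:8](C)[cH:7][cH:4][cH:5][cH:9]1.[H][H]`? As drawn, from left to right, this step is a loss of dihydrogen from a cyclohexa-1,4-diene to an arene. You make one bond, H9-H7, and you break two, H9-C9 and C7-H7. Where do those two hydrogens sit in the reactant? The reactant has one six-membered ring. H7 sits on C7 and H9 on C9, and these are the ring's two methylene carbons, each bearing two hydrogens. What lies between those two carbons? Going from C7 to C9 one way round the ring, you pass C8 and C3, joined by a double bond; C8 carries a methyl group and C3 a tert-butyl group. The other way you pass C4 and C5, joined by the other double bond, each with one hydrogen. And what is new in the product? A benzene ring, on which C7 and C9 now bear one hydrogen each, and a separate molecule of dihydrogen built from H7 and H9. The geometries come from B3LYP-D3(BJ)/def2-SVP; the barriers, electronic energies in the gas phase, count from the reactant at its lowest located minimum. This step's barrier reads 43.3 kcal/mol at B3LYP-D3(BJ)/def2-SVP and 46.7 kcal/mol at ωB97M-V/def2-TZVP, a move by +3.4 kcal/mol. Among the 117 steps of its class computed alike the median move is +3.7 kcal/mol; between +3.2 kcal/mol and +4.0 kcal/mol lie eight of ten: this step lies inside that span. Take what B3LYP-D3(BJ)/def2-SVP gives for the barrier of a next step computed alike, add the class's median, and the result estimates the ωB97M-V/def2-TZVP barrier within an allowance of 0.5 kcal/mol: among the steps counted the allowance covered eight of ten or more. By themselves this step's two barriers differ by 3.4 kcal/mol; the sum with the median, 47.0 kcal/mol, is 0.3 kcal/mol off, within the allowance. The 117 steps counted include this step.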